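Ethoxy member, then 4-fluorophenyl member: `CCO[C@@H:9]1[CH:6]=[CH:7][S:3]1>>CCO/[CH:9]=[CH:6]/[CH:7]=[S:3]` and `Fc1ccc([C@H:9]2[CH:6]=[CH:7][S:3]2)cc1>>Fc1ccc(/[CH:9]=[CH:6]/[CH:7]=[S:3])cc1`. The two reactions drawn here belong to one class: read from left to right, each is a four-electron ring opening of a 2H-thiete.

Same in both: the reactant is built on a four-membered ring of one sulfur and three carbons, with one carbon-carbon double bond in it. Going round the ring by labels: S3 is bonded to C7, C7 is double-bonded to C6, C6 is bonded to C9, and C9 is bonded back to S3. C9 is the saturated ring carbon, with one hydrogen and the varied group on it, and it is a stereocentre as drawn. The one drawn bond that breaks is S3-C9, and no new bond forms, so the ring opens. S3-C7 rises to a double bond, C6-C9 rises to a double bond, and C7-C6 drops to a single bond. The one change between the reactions is the group on C9, an atom of the breaking bond, so the group sits directly on a reacting atom. In the ethoxy member it is an ethoxy group, attached through its oxygen. In the 4-fluorophenyl member it is a benzene ring attached through carbon, with fluorine para to C9. Each product is an open-chain thioaldehyde, with the varied group at the chain end opposite S3 and the C6-C9 double bond drawn trans.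

Both members' barriers are counted from the reactant at its lowest located minimum; one set of geometries, from B3LYP-D3(BJ)/def2-SVP, serves both kinds of energy, and the harmonic frequencies come from there too; which barrier is the lower is said only for gaps over 1.0 kcal/mol; the level B3LYP-D3(BJ)/def2-SVP and the gas phase apply to every barrier here; the zero-point-corrected energy is the electronic energy plus the zero-point energy of the harmonic vibrations. The ethoxy member's barrier stands at 6.7 kcal/mol and the 4-fluorophenyl member's at 14.0 kcal/mol in electronic energy, a gap of 7.3 kcal/mol with the ethoxy member as the lower. In the zero-point-corrected energy one finds a barrier of 6.2 kcal/mol for the ethoxy member and of 13.2 kcal/mol for the 4-fluorophenyl member; between the two lies a gap of 7.0 kcal/mol, the ethoxy member being the lower. The barriers move by -0.5 kcal/mol for the ethoxy member and by -0.8 kcal/mol for the 4-fluorophenyl member between electronic energy and the zero-point-corrected energy; the gap, the 4-fluorophenyl member's barrier less the ethoxy member's, goes from +7.3 kcal/mol to +7.0 kcal/mol: a move of 0.3 kcal/mol. With 123 pairs of 100 reactions of this class counted, the sizes of the moves have these medians: 1.1 kcal/mol for a barrier, 0.1 kcal/mol for a gap; for eight of ten gaps the move is 0.3 kcal/mol or less; taken over the 78 pairs whose gap is called in electronic energy: the same order in the zero-point-corrected energy in 77, the other order in none, too close to call in 1; the class's count takes in this pair too. For a further pair of this class, the gap in electronic energy stands for the gap in the zero-point-corrected energy, give or take 0.3 kcal/mol in eight cases of ten; against a gap's 0.1 kcal/mol, a barrier's own median move is 1.1 kcal/mol: twice as much or more; what is counted is what the change of the kind of energy does to a pair's gap, not the error of the harmonic treatment. This pair's gap moves by 0.3 kcal/mol, within the allowance of 0.3 kcal/mol; the pair's order holds: the ethoxy member has the lower barrier in electronic energy and in the zero-point-corrected energy.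

How often such an estimate holds was counted on some computed cases of the class; for further cases it may hold less often.

B3LYP-D3(BJ)/def2-SVP puts the electronic barriers too low: on the same geometries ωB97M-V/def2-TZVP gives 12.1 kcal/mol for the ethoxy member and 21.6 kcal/mol for the 4-fluorophenyl member.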